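Which bonds have to be made and broken in `C[N+:4](C)([O-:1])[CH2:3][CH2:9]C1CC1>>C[N:4](C)[OH:1].C1CC1[CH:9]=[CH2:3]`? Read the labels with me. H9-O1 has to form, and two bonds have to break: H9-C9 and C3-N4. C9-C3 rises to a double bond. That is the whole list.

What are you looking at on the left? One molecule, `C[N+:4](C)([O-:1])[CH2:3][CH2:9]C1CC1`, an amine oxide. N4 carries two methyl groups, the oxygen O1 and a chain that starts at C3. It is drawn with a formal positive charge, and O1 with a formal negative charge. Now follow the chain. C3 is a methylene joined to N4 and to C9. C9 is a methylene as well, and it bears H9 and a cyclopropyl ring. That ring has three carbons, and none of its bonds stands on our list.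

Where does H9 end up? On O1, the oxygen of the same molecule. No second molecule appears on the left of the arrow.

And what comes out? Two products. One is `C[N:4](C)[OH:1]`, a hydroxylamine: N4 keeps both methyl groups and O1, and O1 now bears the former H9. The formal charges are gone. The other is `[CH2:3]=[CH:9]C1CC1`, vinylcyclopropane, in which C9 bears the ring and a double bond joins C9 to C3. The bond between nitrogen and oxygen is drawn single on both sides, and you will find it nowhere on the list.

So you have one reactant, two products and one saddle point between them. How high is that saddle point?

No structure was relaxed in a solvent: each number there rests on single points at the gas-phase geometries and is set against the gas phase; energies are electronic, at B3LYP-D3(BJ)/def2-SVP, the barrier counted from the minimum at the reactant end of the path; 0.5 kcal/mol or less counts as about the same. For this step the calculation finds a barrier of 19.4 kcal/mol in the gas phase. The ring on C9 is drawn intact on both sides of the arrow. In the conductor-like model acetonitrile raises the barrier by 5.2 kcal/mol and toluene raises it by 2.7 kcal/mol. In SMD acetonitrile raises the barrier by 4.0 kcal/mol and toluene raises it by 1.6 kcal/mol. C3 and C9 are joined on both sides of the arrow too, by a single bond on the left and by a double bond on the right. Between the conductor-like model and SMD the barrier differs most for acetonitrile: by 1.2 kcal/mol, SMD's being the lower. Charges are IAO charges. The named atoms as drawn are O1, the oxide oxygen, H9, the hydrogen on the ring-bearing carbon C9, the methylene carbon C3 and the nitrogen N4; at them H9-O1 forms, H9-C9 and C3-N4 break, and C9-C3 rises to a double bond. At the transition state the named atoms bear 0.14 e less charge, signs aside, than at the reactant end of the path. Take 100 steps computed alike whose named atoms bear over 0.10 e less charge, signs aside, at the transition state: acetonitrile in the conductor-like model lowers the barrier in 31 of them, leaves it about the same in 36 and raises it in 33; this step is among the 33 with the higher barrier; in SMD acetonitrile raises this step's barrier. For steps of this kind the more reliable ωB97M-V/def2-TZVP puts the gas-phase barrier about 9 kcal/mol higher than B3LYP-D3(BJ)/def2-SVP does, which would make it about 28 kcal/mol for this step.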